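The question: how high is the barrier of the step below at three levels of theory, and by how much do those levels differ?

The step as drawn is `COC(=O)C[C:3]#[N+:2][S-:5].C/[CH:4]=[CH:9]/OC(F)(F)F>>COC(=O)C[C:3]1=[N:2][S:5][C@H:4](C)[C@H:9]1OC(F)(F)F`. On the left, `COC(=O)C[C:3]#[N+:2][S-:5]` has C3 bonded to a methylene carbon that carries the methyl ester group. N2 stands between C3 and S5, with a formal positive charge on N2 and a formal negative charge on S5. In `C/[CH:4]=[CH:9]/OC(F)(F)F`, C4 bears a methyl group and C9 bears the trifluoromethoxy group, and the two carbons share a double bond. The new bonds are C3-C9 and S5-C4. C9-C4 drops to a single bond, and C3-N2, drawn triple on the left, is drawn double on the right. The product `COC(=O)CC1=NS[C@H](C)[C@H]1OC(F)(F)F` holds a five-membered ring with nitrogen and sulfur as neighbours. As drawn, from left to right, this step is a 1,3-dipolar cycloaddition of a nitrile sulfide to an alkene.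

The saddle point of this step and the minima on both sides were optimised at B3LYP-D3(BJ)/def2-SVP in gas phase. The levels M06-2X/6-31G(d) and M06-2X/def2-TZVP are single points on those geometries. How high is the barrier at each level, and how far does each single-point level stand from the geometry's own? Unless something else is named, an energy here is an electronic energy at B3LYP-D3(BJ)/def2-SVP in the gas phase, and a barrier is counted from the separated molecules. The geometry's own level comes first, with a barrier of 4.5 kcal/mol in electronic energy above the separated molecules at B3LYP-D3(BJ)/def2-SVP in the gas phase. The first single-point level yields a barrier of 9.2 kcal/mol in electronic energy above the separated molecules at M06-2X/6-31G(d)//B3LYP-D3(BJ)/def2-SVP in the gas phase. For the second single point the result is a barrier of 13.0 kcal/mol in electronic energy above the separated molecules at M06-2X/def2-TZVP//B3LYP-D3(BJ)/def2-SVP in the gas phase.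

What separates the two sides of the step in energy? The calculation has a -48.2 kcal/mol reaction energy in electronic energy between the separate, relaxed molecules of the two sides at B3LYP-D3(BJ)/def2-SVP in the gas phase. The first single point yields a -52.8 kcal/mol reaction energy in electronic energy between the separate, relaxed molecules of the two sides at M06-2X/6-31G(d)//B3LYP-D3(BJ)/def2-SVP in the gas phase. The second brings a -48.5 kcal/mol reaction energy in electronic energy between the separate, relaxed molecules of the two sides at M06-2X/def2-TZVP//B3LYP-D3(BJ)/def2-SVP in the gas phase.

There remain the shifts in the barrier against the geometry's own level, taken in the same order. Going from B3LYP-D3(BJ)/def2-SVP to M06-2X/6-31G(d)//B3LYP-D3(BJ)/def2-SVP, in electronic energy in the gas phase, raises the barrier, counted from the separated molecules, by 4.7 kcal/mol. Going from B3LYP-D3(BJ)/def2-SVP to M06-2X/def2-TZVP//B3LYP-D3(BJ)/def2-SVP, in electronic energy in the gas phase, raises the barrier, counted from the separated molecules, by 8.5 kcal/mol.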